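Let us take this case slowly, starting with what the drawing tells you. The two partners are a bromide ion, `[Br-:2]`, and an alkyl bromide, `C[CH:9](C)[CH2:3][Br:4]`. Look at the alkyl bromide. C3 is a methylene carbon, and it carries Br4. Its neighbour C9 carries two methyl groups and one hydrogen, H9. The incoming ion, Br2, has a formal negative charge and is bonded to nothing.

Now look at the product side: `[BrH:2]`, `[CH2:3]=[C:9](C)C` and `[Br-]`. What has to happen to get there? Br2-H9 forms, H9-C9 breaks, C3-Br4 breaks, and C9-C3 rises to a double bond. The negative charge that arrived on Br2 leaves on Br4. In the calculation the transition state has the anti shape.

That leaves you with questions that the drawing does not settle. How high is the climb? Where on the path does the transition state lie? And does the leaving group go at the moment the hydrogen is picked up, or do these changes come one after the other?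

To answer them you walk along the path from the reactant end, and you need two conventions. On the energies: unless something else is named, an energy here is an electronic energy at B3LYP-D3(BJ)/ma-def2-SVP (with p functions on hydrogen) in a conductor-like polarizable continuum model of acetonitrile, and a barrier is counted from the complex of the two partners; the geometries were optimised in that medium too. On the bonds: charges are IAO charges and bond orders are Wiberg bond orders in the IAO basis.

Stop at a point in the middle of the stretch and look at three things: how close Br2 has come to H9, how H9 still sits on C9, and what is left between C3 and Br4. There you find this: 50% into the stretch of the path in which the bonds change, the electronic energy at B3LYP-D3(BJ)/ma-def2-SVP (with p functions on hydrogen) in a conductor-like polarizable continuum model of acetonitrile stands at 22.6 kcal/mol above the complex of the two partners; Br2-H9 is 2.03 Å long (bond order 0.23), H9-C9 is 1.27 Å long (0.51), C3-Br4 is 2.87 Å long (0.23).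

Where is the top? By the computed path, the transition state comes at 54% of the stretch of the path in which the bonds change. How high is it? The climb comes out as a 22.9 kcal/mol barrier in electronic energy above the complex of the two partners at B3LYP-D3(BJ)/ma-def2-SVP (with p functions on hydrogen) in a conductor-like polarizable continuum model of acetonitrile. A second level on the same geometries gives a 28.1 kcal/mol barrier in electronic energy above the complex of the two partners at ωB97M-V/def2-TZVP//B3LYP-D3(BJ)/ma-def2-SVP (with p functions on hydrogen) in a conductor-like polarizable continuum model of acetonitrile.

Next, go on to the product end of the stretch. Look at the same three distances again, and ask yourself whether the former H9 now belongs to Br2 and where Br4 stands. At that end, 98% into the stretch of the path in which the bonds change, the electronic energy at B3LYP-D3(BJ)/ma-def2-SVP (with p functions on hydrogen) in a conductor-like polarizable continuum model of acetonitrile stands at 15.4 kcal/mol above the complex of the two partners; Br2-H9 is 1.52 Å long (bond order 0.76), H9-C9 is 2.04 Å long (0.07), C3-Br4 is 3.45 Å long (0.01).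

You can set these two stops side by side yourself, bond by bond.

One question is still open. Of the departure of the leaving group and the making of the new bond to hydrogen, which comes first? You have watched both on the way, the one at the methylene carbon and the one at the incoming ion. Followed through its bond orders, along the path C3-Br4 changes before Br2-H9.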